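The bonds to be made in `C/[C:3](C(=O)C(F)(F)F)=[S+:7]\[O-:8].C[C:5]#[C:4]CC#N>>C[C@:3]1(C(=O)C(F)(F)F)[S:7][O:8][C:5](C)=[C:4]1CC#N` are C3-C4 and O8-C5. As drawn, from left to right, this step is a 1,3-dipolar cycloaddition of a sulfine (a thiocarbonyl oxide) to an alkyne. This sulfine has two forms, and this step starts from the one with the larger group on carbon across from the oxygen; its barrier and reaction energy count from that form alone.

Take the sulfine `C/[C:3](=[S+:7]\[O-:8])C(=O)C(F)(F)F` atom by atom. C3 carries a methyl group and a trifluoroacetyl group and is double-bonded to S7. S7 holds the formal positive charge and is bonded to O8, which holds the formal negative charge. In the alkyne `C[C:5]#[C:4]CC#N`, C4 and C5 are the two carbons of the triple bond. C5 carries a methyl group, and C4 carries a methylene group that leads on to the cyano group.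

The new bonds join C3 to C4 and O8 to C5, so the atoms C3, S7, O8, C5 and C4 close a ring of five atoms in `C[C:5]1=[C:4](CC#N)[C@@:3](C)(C(=O)C(F)(F)F)[S:7][O:8]1`, which carries no formal charges. In the drawing C3-S7 drops to a single bond. C4-C5, a triple bond in the alkyne, stands as a double bond in the ring. C3 ends as a ring carbon with four different neighbours: S7, C4, the methyl group and the trifluoroacetyl group. O8 ends with two ring bonds, one to S7 and one to C5. The carbonyl group, the trifluoromethyl group and the cyano group are drawn alike on both sides. At the transition state the arrangement is s-cis: the oxygen of the carbonyl group on C3 lies on the same side of its bond to C3 as the double bond C3-S7.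

Energy and bond order lie outside the drawing, and both need a convention. What follows is electronic energy at B3LYP-D3(BJ)/def2-SVP in the gas phase, with each barrier counted from the complex of the two partners, wherever nothing else is named. By bond order is meant the Wiberg bond order in the IAO basis.

How high is the climb to the transition state? The calculation gives a barrier of 23.1 kcal/mol in electronic energy above the complex of the two partners at B3LYP-D3(BJ)/def2-SVP in the gas phase. Beside it stands a barrier of 29.4 kcal/mol in electronic energy above the complex of the two partners at ωB97M-V/def2-TZVP//B3LYP-D3(BJ)/def2-SVP in the gas phase.

Where does the transition state lie along the path? 37% of the stretch of the path in which the bonds change lies before the transition state.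

How far have the forming bonds come at that point? The two forming bonds have made 31% of their change in bond order at the transition state, on average: by that measure (under 40% early, over 60% late) it is early; where it lies on the way, in per cent of the stretch, is another measure.

The atoms to watch now are C3 and C4 in one pair, O8 and C5 in the other. 50% into the stretch of the path in which the bonds change, the electronic energy at B3LYP-D3(BJ)/def2-SVP in the gas phase stands at 20.4 kcal/mol above the complex of the two partners; C3-C4 is 2.04 Å long (bond order 0.54), O8-C5 is 2.03 Å long (0.46).

S7 is bonded to C3 and to O8 on both sides of the drawing. The pairs to read again are C3 with C4 and O8 with C5. 96% into that stretch the energy stands at -28.4 kcal/mol; C3-C4 is 1.61 Å long (bond order 0.93), O8-C5 is 1.44 Å long (0.99).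

The path goes on beyond the point at 96% of that stretch: the energy there is still 23.5 kcal/mol above the minimum at the product end of the path. The whole step comes to a reaction energy of -51.9 kcal/mol in electronic energy between the minima at the two ends of the path at B3LYP-D3(BJ)/def2-SVP in the gas phase. The def2-SVP basis is too small for the bonds of oxidised sulfur. On the same geometries the more reliable ωB97M-V/def2-TZVP gives this step a reaction energy of -47.8 kcal/mol.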